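`C[C:6](C=O)([CH3:9])[N+:7](C)(C)[O-:5]>>C[C:6](C=O)=[CH2:9].C[N:7](C)[OH:5]`

`CC(=O)[C:6](C)([CH3:9])[N+:7](C)(C)[O-:5]>>CC(=O)[C:6](C)=[CH2:9].C[N:7](C)[OH:5]`

As drawn, from left to right, either reaction is a Cope elimination.

The single change between the two structures lies in the carbonyl group on C6: in the formyl member its carbon bears a hydrogen, and in the acetyl member a methyl group stands in that place. Each reactant is an amine oxide. N7 carries a formal positive charge, two methyl groups and O5, which has a formal negative charge, and N7 is bonded to C6. Besides N7 and the carbonyl group, C6 bears two methyl groups, and one of these is C9, which holds H9. In both members H9-O5 forms, H9-C9 and C6-N7 break, and C9-C6 rises to a double bond. The varied group stands on C6 itself, an atom of the bonds that change; none of the group's own atoms is in a bond that forms or breaks. The formyl member yields an unsaturated aldehyde, in which C6 bears a methyl group and the formyl group and is double-bonded to the methylene end C9. The acetyl member yields the corresponding unsaturated ketone, with the acetyl group on C6. Both members also give dimethylhydroxylamine, in which N7 keeps its two methyl groups and O5 carries the former H9.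

Both members' barriers are counted from the reactant at its lowest located minimum; both media use one set of geometries, optimised in the gas phase; gaps of 1.0 kcal/mol or less are left uncalled; the barriers are given in electronic energy, all of them at B3LYP-D3(BJ)/def2-SVP. In the gas phase one finds a barrier of 9.6 kcal/mol for the formyl member and of 11.7 kcal/mol for the acetyl member: the formyl member has the lower barrier, by 2.1 kcal/mol. The formyl member's barrier stands at 14.1 kcal/mol and the acetyl member's at 14.9 kcal/mol in a conductor-like polarizable continuum model of acetonitrile, a gap of 0.8 kcal/mol: too close to call. The formyl member's barrier moves by +4.5 kcal/mol from the gas phase to the conductor-like model of acetonitrile, the acetyl member's by +3.2 kcal/mol; the acetyl member's barrier less the formyl member's makes a gap of +2.1 kcal/mol before the change and of +0.8 kcal/mol after, a move of 1.3 kcal/mol. Among 65 counted pairs that 82 reactions of the class form, a gap moves by 1.3 kcal/mol in the median where a barrier moves by 4.2 kcal/mol (sizes alone), and by 2.5 kcal/mol or less in eight pairs of ten; the order that is called in the gas phase, in 57 pairs, stands in the conductor-like model of acetonitrile in 38, is turned round in none and is too close to call in 19; the class's count takes in this pair too. If a further pair of this class is in question, the gap in the gas phase stands for the gap in the conductor-like model of acetonitrile, give or take 2.5 kcal/mol in eight cases of ten; a barrier by itself moves by 4.2 kcal/mol in the median, at least twice as far as a gap (1.3 kcal/mol); these numbers are on the change of medium alone, not on how true the continuum model is. This pair's gap moves by 1.3 kcal/mol, within the allowance of 2.5 kcal/mol; and the order that is called in the gas phase cannot be called in the conductor-like model of acetonitrile.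

How often such an estimate holds was counted on some computed cases of the class; for further cases it may hold less often.

On the same geometries the more reliable ωB97M-V/def2-TZVP gives gas-phase barriers of 24.0 kcal/mol for the formyl member and 23.7 kcal/mol for the acetyl member. By those values the two barriers are too close to rank. In acetonitrile, by the same solvent shifts as above, they become 28.5 kcal/mol for the formyl member and 26.9 kcal/mol for the acetyl member, so there the acetyl member has the lower barrier.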